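`C[C:6]1(C)[C:2](=O)[O:7]C[C:1]1=O`

The bonds to make and break run between the labelled atoms C1, C2, C6 and O7 of `C[C:6]1(C)[C:2](=O)[O:7]C[C:1]1=O>>C[C:6](C)=[C:2]=O.O=[C:1]1C[O:7]1`.

This step is classed by the bonds that change in it: a carbon-oxygen bond forms, a carbon-carbon bond breaks, a carbon-oxygen bond breaks and a carbon-carbon single bond becomes a double bond; the other members are steps that start from one molecule, taken from two public data sets and computed anew, that share this pattern. Membership goes by the changing bonds and by which of them share an atom, not by what else the molecule bears; the largest member has 10 non-hydrogen atoms.

C1-O7 forms, C6-C1 and C2-O7 break, and C6-C2 rises to a double bond. The reactant is a lactone with a five-membered ring, which runs from C6 through C2, O7, an unlabelled methylene carbon and C1 back to C6. C6 bears two methyl groups and is bonded to both carbonyl carbons. C2 is the carbonyl carbon of the ester group, bonded to C6 and O7. C1 is a ketone carbonyl carbon, bonded to C6 and the methylene carbon. O7 is the ring oxygen, bonded to C2 and the methylene carbon. At the saddle point the reacting atoms C1, C6, C2 and O7 form a ring of four atoms. The one reactant gives two molecules. One is dimethylketene, in which C6 bears its two methyl groups and a double bond to C2, and C2 bears a double bond to its oxygen. The other has a new three-membered ring of C1, O7 and the methylene carbon, and C1 bears a carbonyl oxygen.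

Barriers from the minimum at the reactant end of the path, in electronic energy, in the gas phase, on geometries optimised at B3LYP-D3(BJ)/def2-SVP. The barrier of this step: 88.3 kcal/mol at M06-2X/def2-TZVP; 89.9 kcal/mol at ωB97M-V/def2-TZVP; the move, +1.6 kcal/mol. Among the 343 steps of its class computed alike the median move is -2.2 kcal/mol; between -3.1 kcal/mol and -0.5 kcal/mol lie eight of ten: this step lies over the upper end of that span. An estimate for a next step of the class computed alike: its barrier at M06-2X/def2-TZVP and the class's median on top, 1.7 kcal/mol either way, for the barrier at ωB97M-V/def2-TZVP; eight of ten or more of the counted steps bear that out. Taken as it is, this step's barrier at M06-2X/def2-TZVP misses the one at ωB97M-V/def2-TZVP by 1.6 kcal/mol; the sum with the median, 86.1 kcal/mol, is 3.8 kcal/mol off, outside the allowance; for this one step adding the median widens the miss. The 343 steps counted include this step.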